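In `CO[C:9]1=[C:2](Cl)[CH2:8][S:4](=O)(=O)[CH2:1]1>>CO[C:9]([C:2](Cl)=[CH2:8])=[CH2:1].O=[S:4]=O`, a methoxy group sits on C9 and a chlorine atom on C2, the two carbons of the ring double bond. The methoxy oxygen carries a methyl group. Next to these carbons stand two methylene groups, C1 bound to C9 and C8 bound to C2, each with two hydrogens. C1 and C8 are both bound to S4, which carries two oxygen atoms on double bonds and closes the ring. The reactant is a cyclic sulfone with five ring atoms, four carbons and one sulfur. In the reaction C1-S4 and C8-S4 break, which opens the ring and releases S4 with its two oxygens as sulfur dioxide. What remains of the ring is an open chain of four carbons, a diene: C8-C2 and C9-C1 rise to double bonds, C2-C9 drops to a single bond, and C1 and C8 end the chain as methylene carbons. The numbers of 34 reactions of our own computing, each, as drawn, a cheletropic loss of sulfur dioxide from a 3-sulfolene to a diene, stand together on a card (a summary in numbers, counted over reactions of one class) of this reaction's class; all of them start from a 3,4-disubstituted 3-sulfolene with a chloro, methoxy, methoxycarbonyl or trifluoromethyl group on a double-bond carbon of the ring; each holds 9 to 13 non-hydrogen atoms in all. From member to member of the card the group on the other double-bond carbon changes. At ωB97M-V/def2-TZVP//B3LYP-D3(BJ)/def2-SVP in the gas phase, all energies are electronic; a barrier counts from the minimum at the reactant end of the path. The card's median barrier is 33.9 kcal/mol, and eight of ten of its barriers lie between 30.8 kcal/mol and 35.3 kcal/mol. As an estimate for a member left out, the median of the others has a mean absolute error of 1.7 kcal/mol; for 68% of the members it lies within two kcal/mol. For this reaction the estimate, the median of the other members, is 34.0 kcal/mol. Calculated, this reaction's barrier is 32.2 kcal/mol. Of the card's barriers eight in ten fill a range, and this one lies inside it. The estimate is 1.8 kcal/mol too high; this miss is about as large as the card's mean error, 1.7 kcal/mol. Of the two breaking bonds the card counts, in each reaction, the shorter and the longer; at the saddle point, the shorter breaking bond (C1-S4 here) measures 2.07 Å to 2.23 Å in eight of ten of the card's reactions, 2.20 Å by the card's estimate and 2.10 Å in the calculation; the longer breaking bond (C8-S4 here) measures 2.36 Å to 2.42 Å in eight of ten of the card's reactions, 2.40 Å by the card's estimate and 2.39 Å in the calculation.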